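Notes on this step, for later use: `C[C@:2]12C[C@@H](CC#N)[C@H:3]([N:4]=[N:9]1)[N:6]=[N:8]2>>C[C:2]1=[N:9][N:4]=[CH:3][C@H](CC#N)C1.[N:6]#[N:8]`.

Bonds that have to be broken: C2-N8 and N6-C3, two in all. Nothing new has to be made between atoms that start apart. The remaining four changes are changes of order inside existing links: C2-N9 rises to a double bond, C3-N4 rises to a double bond, N4-N9 drops to a single bond, and N8-N6 rises to a triple bond.

Now the reactant as drawn, `C[C@:2]12C[C@@H](CC#N)[C@H:3]([N:4]=[N:9]1)[N:6]=[N:8]2`. It is bicyclic, with two bridgehead carbons, C2 and C3. Three bridges of two atoms each run between them: the pair N9 and N4, joined by a double bond; the pair N8 and N6, also joined by a double bond; and a carbon bridge. C2 carries the methyl group and C3 a hydrogen. The methylene end of the carbon bridge is bonded to C2. The other carbon of that bridge is bonded to C3 and bears the cyanomethyl arm. Every pair of bridges closes a six-membered ring, so the reactant holds three such rings.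

Bookkeeping, atom by atom. C2 holds four bonds as drawn: to the methyl carbon, the methylene carbon, N8 and N9. With C2-N8 broken, C2 is one bond short, and C2-N9 rises to a double bond. C3 works the same way through N6-C3 and C3-N4. N9 and N4 each take on a double bond to carbon, so N4-N9 drops to a single bond. N8 and N6 each lose their carbon neighbour and leave as dinitrogen, `N#N`.

What stays behind is `C[C:2]1=[N:9][N:4]=[CH:3][C@H](CC#N)C1`: one six-membered ring of C2, N9, N4, C3, the carbon with the cyanomethyl arm and the methylene carbon. The methyl group stays on C2 and the hydrogen on C3. One molecule goes in, two come out.

How high is the barrier to this loss?

No structure was relaxed in a solvent: each number there rests on single points at the gas-phase geometries and is set against the gas phase; energies are electronic, at B3LYP-D3(BJ)/def2-SVP, the barrier counted from the minimum at the reactant end of the path; 0.5 kcal/mol or less counts as about the same.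

For this saddle point the calculation finds a barrier of 9.8 kcal/mol in the gas phase.

For acetonitrile, the conductor-like model lowers the barrier by 0.2 kcal/mol; SMD raises it by 0.2 kcal/mol: both count as about the same as in the gas phase.

For toluene, the conductor-like model leaves the barrier unchanged to the tenth of a kcal/mol; SMD raises it by 0.1 kcal/mol: both count as about the same as in the gas phase.

Acetonitrile and toluene leave the barrier about where the other does, 0.2 kcal/mol apart, both in the conductor-like model.

By charge is meant the IAO charge.

The labelled atoms are the bridgehead carbons C2 and C3 and the four bridge nitrogens N4, N6, N8 and N9: C2-N8 and N6-C3 break, C2-N9 rises to a double bond, C3-N4 rises to a double bond, N8-N6 rises to a triple bond, and N4-N9 drops to a single bond.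

At the transition state the labelled atoms bear about as much charge, signs aside, as at the reactant end of the path.

Take 100 steps computed alike whose labelled atoms bear about as much charge, signs aside, at the transition state: acetonitrile in the conductor-like model lowers the barrier in 48 of them, leaves it about the same in 35 and raises it in 17; this step is among the 35 with about the same barrier; in SMD acetonitrile leaves this step's barrier about the same.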